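Let us look at the board before anything else. We have drawn `O=[C:6]1[CH2:2][CH:3](Cl)[CH2:9]1` and `Cc1ccc([CH:3]2[CH2:2][C:6](=O)[CH2:9]2)cc1`. Each is a four-membered ring that carries one carbonyl group. Going round the ring we meet the carbonyl carbon C6, then the methylene C2, then C3, then the methylene C9, which is bonded to C6. The two rings differ in one place: the group on C3, chloro in one member and 4-methylphenyl in the other. That group sits directly on a reacting atom.

Written out for the chloro member, the step is `O=[C:6]1[CH2:2][C@@H:3](Cl)[CH2:9]1>>O=[C:6]=[CH2:2].Cl[CH:3]=[CH2:9]`. C2-C3 breaks and C9-C6 breaks, while C2-C6 rises to a double bond and C3-C9 rises to a double bond. We end with two molecules: one holds the oxygen with C6 and C2, the other holds C3 and C9 with our group still attached.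

What would we say from these drawings alone? The forecaster reasoned that C3 would take on radical or cationic character as the ring opened. It expected the 4-methylphenyl group to stabilize that character strongly by conjugation with its ring. The forecaster judged that the chloro group would do so only weakly. It assumed that the two reactants would be comparable, with the difference concentrated in the transition state. The forecaster concluded that the 4-methylphenyl member would have the lower barrier, and it guessed how large the gap would be.

The level is ωB97M-V/def2-TZVP//B3LYP-D3(BJ)/def2-SVP in the gas phase and the energies are given in electronic energy, unless something else is named; a barrier is counted from the reactant at its lowest located minimum. On the order of the two members, the blind forecast that the 4-methylphenyl member would have the lower barrier holds: the barrier in electronic energy above the reactant at its lowest located minimum at ωB97M-V/def2-TZVP//B3LYP-D3(BJ)/def2-SVP in the gas phase for the chloro member, 57.8 kcal/mol, is higher than that for the 4-methylphenyl member, 47.7 kcal/mol. The blind forecast of 5.0 kcal/mol for the gap by which the 4-methylphenyl member would lie below the other, both barriers taken in electronic energy above the reactant at its lowest located minimum at ωB97M-V/def2-TZVP//B3LYP-D3(BJ)/def2-SVP in the gas phase, came out 5.1 kcal/mol too small. Set side by side in the calculation, the barrier in electronic energy above the reactant at its lowest located minimum at ωB97M-V/def2-TZVP//B3LYP-D3(BJ)/def2-SVP in the gas phase of the chloro member lies 10.1 kcal/mol above that of the 4-methylphenyl member.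

Now we walk into each transition state and take the bonds one at a time. Bond orders are Wiberg bond orders in the IAO basis and charges are IAO charges, at B3LYP-D3(BJ)/def2-SVP. Our group stands on C3. The bond to ask about next is C2-C3, the one that C3 gives up. Across the pair, the share of its change in bond order that C2-C3 has made at the transition state of the 4-methylphenyl member, 82%, is larger than that at the transition state of the chloro member, 70%. Within each member we then set C2-C3 beside the other breaking bond, C9-C6. C2-C3 is further along than C9-C6 at the transition state of the chloro member, and C2-C3 is further along than C9-C6 at the transition state of the 4-methylphenyl member. For C9-C6 and the atoms at its two ends we compare the members directly: the two members are about the same in the share of its change in bond order that C9-C6 has made, the charge on C9 and the charge on C6, all at the transition state. We turn to C3 itself, the atom that bears the group. There, the charge on C3 at the transition state of the 4-methylphenyl member, -0.03 e, is more positive than that at the transition state of the chloro member, -0.07 e.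

Where on the path do these saddle points stand? The transition state is central in both members. And where does the step end? The reaction energy in electronic energy between the separate, relaxed molecules of the two sides at ωB97M-V/def2-TZVP//B3LYP-D3(BJ)/def2-SVP in the gas phase for the chloro member, 26.8 kcal/mol, is higher than that for the 4-methylphenyl member, 24.6 kcal/mol. We also want to see the two barriers from the method that gave the geometries. Computed that way, the barrier in electronic energy above the reactant at its lowest located minimum at B3LYP-D3(BJ)/def2-SVP in the gas phase for the chloro member, 51.4 kcal/mol, is higher than that for the 4-methylphenyl member, 38.8 kcal/mol.

Now back to the bond we began with. Does the share of change in C2-C3 go along with the barrier here?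

In this pair the lower barrier in electronic energy above the reactant at its lowest located minimum at ωB97M-V/def2-TZVP//B3LYP-D3(BJ)/def2-SVP in the gas phase goes with the larger share of its change in bond order that C2-C3 has made at the transition state.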